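Let us take the drawing slowly, group by group, and start from `Cl[C:8]#[N+:6][N-:3]c1ccccc1.c1csc([C:9]#[CH:5])c1>>Cl[c:8]1[n:6][n:3](-c2ccccc2)[cH:5][c:9]1-c1cccs1`. On the left-hand partner a chlorine sits on C8 and a phenyl ring sits on N3, and N6 stands between the two. Reading along the chain, C8 is tied to N6 by a triple bond and N6 to N3 by a single bond; N6 carries the formal positive charge and N3 the formal negative charge. On the second partner a thiophene ring sits on C9, attached through its carbon next to sulfur, and C9 is tied by a triple bond to C5, which carries one hydrogen. So C8 bears a chlorine and C9 a ring, while N3 bears a phenyl ring and C5 its hydrogen.

As drawn, from left to right, this step is a 1,3-dipolar cycloaddition of a nitrile imine to an alkyne.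

Now the right-hand side. We find the chlorine still on C8, the phenyl ring still on N3, the thiophene ring still on C9 and the hydrogen still on C5. Two bonds form, C8-C9 and N3-C5. Read around the new ring, the atoms run C8, N6, N3, C5, C9, and back to C8. Where the left side has triple bonds at C8-N6 and C9-C5, the right side has those same atoms as ring neighbours. The formal charges of the left-hand drawing are gone on the right.

That leaves us with open questions about the path, and we need our terms on the board to put them. For the walk along the path, what follows is electronic energy at B3LYP-D3(BJ)/def2-SVP in the gas phase, with each barrier counted from the complex of the two partners, wherever nothing else is named. Charges are IAO charges and bond orders are Wiberg bond orders in the IAO basis.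

We start with the place of the saddle point. Where does the transition state lie? 23% of the stretch of the path in which the bonds change lies before the transition state. And how far have the two forming bonds come at the transition state, judged by bond order? The two forming bonds have made 15% of their change in bond order at the transition state, on average: by that measure (under 40% early, over 60% late) it is early; where it lies on the way, in per cent of the stretch, is another measure. The pairs to watch are C8 with C9 and N3 with C5: once 23% of the stretch of the path in which the bonds change lies behind, the electronic energy at B3LYP-D3(BJ)/def2-SVP in the gas phase has come to 10.1 kcal/mol above the complex of the two partners; C8-C9 measures 2.39 Å (bond order 0.19), N3-C5 measures 2.39 Å (0.18).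

How high is the barrier? The calculation gives a 10.1 kcal/mol barrier above the complex of the two partners, in electronic energy at B3LYP-D3(BJ)/def2-SVP in the gas phase. Beside it stands a 12.0 kcal/mol barrier above the complex of the two partners, in electronic energy at ωB97M-V/def2-TZVP//B3LYP-D3(BJ)/def2-SVP in the gas phase.

Now we go on along the path and return to C8-C9 and N3-C5: once 98% of the stretch of the path in which the bonds change lies behind, the electronic energy at B3LYP-D3(BJ)/def2-SVP in the gas phase has come to 75.3 kcal/mol below the complex of the two partners; C8-C9 measures 1.49 Å (bond order 1.17), N3-C5 measures 1.46 Å (1.17). At 98% of that stretch the path is not yet at its end: the energy there lies 29.4 kcal/mol above the minimum at the product end of the path. The step has a reaction energy that comes to -104.7 kcal/mol between the minima at the two ends of the path, in electronic energy at B3LYP-D3(BJ)/def2-SVP in the gas phase.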